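`CCO[C:4](=[CH2:6])[N-:8][N+:2]#[C:3]C`

The reaction as drawn carries an ethoxy group on C4 and a methyl group on C3: `CCO[C:4](=[CH2:6])[N-:8][N+:2]#[C:3]C>>CCO[C:4]1=[N:8][N:2]=[C:3](C)[CH2:6]1`. The step drawn here, read from left to right, is a 1,5-electrocyclisation of an N-vinyl nitrile imine.

Read the reactant, `[CH2:6]=[C:4]([N-:8][N+:2]#[C:3]C)OCC`, along its chain. The methylene end C6 carries two hydrogens and is joined to C4 by a double bond. C4 holds the ethoxy group through its oxygen and has a single bond to N8. N8 bears a formal negative charge and is singly bonded to N2. N2 bears a formal positive charge and is joined to C3 by a triple bond, and C3 carries the methyl group. The reacting atoms therefore make up an open chain of five, running C6, C4, N8, N2, C3, with a carbon at each end. Those two end carbons are not bonded to each other in the reactant.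

One bond forms: C3-C6 joins the two ends of the chain. No bond breaks as drawn, and no hydrogen changes its place. C4-C6 drops to a single bond. N8-C4 rises to a double bond. C3-N2 is drawn as a triple bond in the reactant and as a double bond in the product. The ethoxy and methyl groups stay on their carbons. The product, `CCO[C:4]1=[N:8][N:2]=[C:3](C)[CH2:6]1`, is a five-membered ring of three carbons and two nitrogens, with two double bonds in the ring, no formal charge on N8 or N2, and C6 now a ring methylene between C3 and C4.

The geometries come from B3LYP-D3(BJ)/def2-SVP; the barriers, electronic energies in the gas phase, count from the reactant at its lowest located minimum. The barrier of this step: 15.7 kcal/mol at B3LYP-D3(BJ)/def2-SVP; 13.4 kcal/mol at ωB97M-V/def2-TZVP; the move, -2.3 kcal/mol. The class's own record, 100 steps computed alike: a median move of -3.4 kcal/mol, eight of ten from -4.6 kcal/mol to -2.9 kcal/mol: this step lies over the upper end of that span. In eight of ten or more of these steps the class's median, added to the barrier at B3LYP-D3(BJ)/def2-SVP, gave the barrier at ωB97M-V/def2-TZVP to within 1.2 kcal/mol: on a next step of the class computed alike allow for that much. On this step itself 15.7 kcal/mol with the median added gives 12.3 kcal/mol, 1.1 kcal/mol from the 13.4 kcal/mol at ωB97M-V/def2-TZVP: within that allowance; that allowance is the span's longer side: a step can lie beyond the nearer end of the span and within the allowance; taken as it is, the barrier at B3LYP-D3(BJ)/def2-SVP misses that at ωB97M-V/def2-TZVP by 2.3 kcal/mol; this step is one of the 100 steps counted.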